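`C/[N+:5]([CH2-:2])=[CH:7]/c1ccc(F)cc1.C[CH:1]=[CH2:9]>>C[N:5]1[CH2:2][C@H:1](C)[CH2:9][C@@H:7]1c1ccc(F)cc1`

`C/[N+:5]([CH2-:2])=[CH:7]/c1ccc(F)cc1.FC(F)(F)[CH:1]=[CH2:9]>>C[N:5]1[CH2:2][C@H:1](C(F)(F)F)[CH2:9][C@@H:7]1c1ccc(F)cc1`

The pair shown is made of two reactions of a single class: each time, from left to right as drawn, a 1,3-dipolar cycloaddition of an azomethine ylide to an alkene.

One group separates the two reactions: C1 of the alkene bears a methyl group in the methyl member and a trifluoromethyl group in the trifluoromethyl member. On the left-hand side of each reaction stand two separate molecules. One is the azomethine ylide, the same in both members, a chain of three atoms: the methylene end C2, the nitrogen N5, and C7, which bears the para-fluorophenyl group. N5 carries a formal positive charge, C2 carries a formal negative charge, and N5 is joined to C7 by a double bond. The other molecule is the alkene, with its double bond between C1 and the terminal methylene carbon C9. On the right-hand side of each reaction stands one uncharged molecule, a five-membered ring of N5, C2, C1, C9 and C7. The right-hand side has two bonds that the left-hand side lacks, the same two in both members: C7-C9 forms, joining the aryl-bearing end of the ylide to the methylene carbon of the alkene, and C2-C1 forms, joining the methylene end of the ylide to the substituted carbon of the alkene. C7-N5 drops to a single bond, and C9-C1 drops to a single bond. The two formal charges are gone. The changed group sits directly on C1 on both sides, an atom whose bonds change: on the left a carbon of the alkene double bond, on the right a ring carbon.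

The structures of reactants and products were optimised once, at B3LYP-D3(BJ)/def2-SVP, and their harmonic frequencies come from that level too; the reaction energies compared come from the single level B3LYP-D3(BJ)/def2-SVP, for the gas phase; two reaction energies within 1.0 kcal/mol of each other are too close to call; otherwise the more negative one is named as the lower; for both members the reaction energy is taken between the separate, relaxed molecules of the two sides, right-hand side less left-hand side; the zero-point-corrected energy of a molecule is its electronic energy together with what its harmonic vibrations hold at absolute zero.

In electronic energy the reaction energy of the methyl member is -64.6 kcal/mol and that of the trifluoromethyl member -69.8 kcal/mol: the trifluoromethyl member is lower in reaction energy by 5.2 kcal/mol.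

The reaction energies in the zero-point-corrected energy are -59.0 kcal/mol (the methyl member) and -64.6 kcal/mol (the trifluoromethyl member); the two differ by 5.6 kcal/mol, with the trifluoromethyl member the lower.

Subtracting the methyl member's reaction energy from the trifluoromethyl member's gives the energy of a formal exchange: the trifluoromethyl member's reaction forwards, the methyl member's backwards.

As the kind of energy changes, the methyl member's reaction energy shifts by +5.6 kcal/mol, the trifluoromethyl member's by +5.2 kcal/mol; the difference reads -5.2 kcal/mol in electronic energy and -5.6 kcal/mol in the zero-point-corrected energy and so changes by 0.4 kcal/mol.

For 603 counted pairs from 487 reactions of the class, the median sizes are 5.3 kcal/mol for the shift of a reaction energy and 0.3 kcal/mol for the change of a difference; in eight pairs out of ten the change stays at 0.7 kcal/mol or less; a lower member is named in electronic energy in 488 pairs; in the zero-point-corrected energy that member stays lower in 478, gives way in none, and the call is too close in 10; the pairs counted for the class include this pair.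

Looking ahead to the next pair of this class, take the difference in the zero-point-corrected energy to be its value in electronic energy: within 0.7 kcal/mol of that value eight times out of ten; in 478 of the 488 ranked pairs the lower member stays the same; one reaction energy alone shifts by 5.3 kcal/mol in the median, at least double the 0.3 kcal/mol of a difference; the counts compare one setting with the other and give no verdict on the harmonic treatment.

The rule, applied to this pair, misses by 0.4 kcal/mol, within the 0.7 kcal/mol allowed; and the trifluoromethyl member keeps the lower reaction energy from electronic energy to the zero-point-corrected energy.

How often such an estimate holds was counted on some computed cases of the class; for further cases it may hold less often.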